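Bonds to make and break in `C[C@H]1[C@H](C(F)(F)F)[C@@H:6]2[CH:1]=[CH:5][C@H:7]1[N:2]=[N:8]2>>C[C@H]1[C@H](C(F)(F)F)[CH:6]=[CH:1][CH:5]=[CH:7]1.[N:2]#[N:8]`: C7-N2 and N8-C6 break, and no two atoms that stand apart in the reactant get joined. Worth drawing the reactant out for myself. It is one neutral molecule, and three links run between C6 and C7: N8 and N2, double-bonded to each other; C1 and C5, double-bonded to each other; and two unlabelled carbons, bonded to each other. Each of C6, C7, C1 and C5 bears one hydrogen. The unlabelled carbon on C7 carries a methyl group, and the unlabelled carbon on C6 carries a trifluoromethyl group. Each of these two carbons has one hydrogen as well. N2-N8 rises to a triple bond, and that pair of atoms leaves as free dinitrogen. On the carbon side, C7-C5 and C6-C1 rise to double bonds, and C1-C5 drops to a single bond. C6 and C7 now bear a hydrogen and two carbons each, with nitrogen gone from both. The carbon product is one ring of six carbons, with two double bonds in it.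

We have computed 30 reactions of this reaction's class ourselves and counted them into a card (the numbers of one class's reactions, counted together); as drawn, each of them is a retro-Diels-Alder loss of dinitrogen from the bridged adduct of an azine and an alkene or allene; all of them start from the adduct of 3-methyl-1,2,4,5-tetrazine, pyridazine or a 1,2,4-triazine, and a monosubstituted alkene, an (E)-1,2-disubstituted alkene, a 1,1-disubstituted alkene or a cyclopropene; each holds 13 to 15 non-hydrogen atoms in all. The setting: electronic energy, ωB97M-V/def2-TZVP//B3LYP-D3(BJ)/def2-SVP, the gas phase; a barrier is measured from the minimum at the reactant end of the path. 10.2 kcal/mol is the card's median barrier, and 9.3 kcal/mol to 12.6 kcal/mol holds eight of ten of its barriers. With each member left out in turn, the median of the others misses its barrier by 1.1 kcal/mol on the mean and comes within two kcal/mol for 83% of them. Left out in its turn, this reaction is given 10.2 kcal/mol. Computed for this reaction itself, the barrier is 9.7 kcal/mol. This barrier lies inside the span in which eight of ten of the card's barriers lie. The estimate is 0.5 kcal/mol too high; this miss is smaller than the card's mean error, 1.1 kcal/mol. The two breaking bonds go by length on the card: the shorter of each reaction with the shorter ones, the longer with the longer; at the saddle point, the shorter breaking bond (C7-N2 here) measures 1.77 Å to 1.81 Å in eight of ten of the card's reactions, 1.80 Å by the card's estimate and 1.80 Å in the calculation; the longer breaking bond (N8-C6 here) measures 1.83 Å to 1.88 Å in eight of ten of the card's reactions, 1.84 Å by the card's estimate and 1.84 Å in the calculation.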